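`CC[C:9]#[N+:3][N-:5]C.CO[C:4]#[CH:8]`

Two bonds have to be made: C9-C4 forms between the carbon end of `CC[C:9]#[N+:3][N-:5]C` and the methoxy-bearing carbon of `[CH:8]#[C:4]OC`, and N5-C8 forms between the methyl-bearing nitrogen and the terminal carbon of the alkyne. No bond is broken outright. The three atoms C9, N3 and N5 of one molecule and the two atoms C4 and C8 of the other become the ring of the product `CC[c:9]1[n:3][n:5](C)[cH:8][c:4]1OC`, a five-membered ring as drawn. In it the ethyl group stays on C9, the methyl group on N5 and the methoxy group on C4, so that the ethyl and methoxy groups end up on neighbouring ring carbons. The labelled reaction is `CC[C:9]#[N+:3][N-:5]C.CO[C:4]#[CH:8]>>CC[c:9]1[n:3][n:5](C)[cH:8][c:4]1OC`.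

The saddle point and the minima on both sides were optimised at B3LYP-D3(BJ)/def2-SVP; all the other levels are single points on those geometries. How high is the barrier at the geometry's own level, and what does each of the other levels give for it? A convention comes before any energy: barriers are counted from the separated molecules; unless something else is named they are given in electronic energy, in the gas phase, at B3LYP-D3(BJ)/def2-SVP. The optimisation level itself yields a barrier in electronic energy above the separated molecules at B3LYP-D3(BJ)/def2-SVP in the gas phase that comes to 3.7 kcal/mol. The product side is described by a -115.5 kcal/mol reaction energy in electronic energy between the separate, relaxed molecules of the two sides at B3LYP-D3(BJ)/def2-SVP in the gas phase.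

What does the dispersion term contribute? On the same geometries, the next level in the series yields a barrier in electronic energy above the separated molecules at B3LYP/def2-SVP//B3LYP-D3(BJ)/def2-SVP in the gas phase that comes to 9.1 kcal/mol. Stated as a difference, at B3LYP-D3(BJ)/def2-SVP, in electronic energy, the D3(BJ) dispersion term lowers the barrier, counted from the separated molecules, by 5.4 kcal/mol.

Next the basis set is exchanged while the dispersion term is kept, and the single points on those geometries return a barrier in electronic energy above the separated molecules at B3LYP-D3(BJ)/6-31G(d)//B3LYP-D3(BJ)/def2-SVP in the gas phase that comes to 2.6 kcal/mol. As a shift, going from B3LYP-D3(BJ)/def2-SVP to B3LYP-D3(BJ)/6-31G(d)//B3LYP-D3(BJ)/def2-SVP, in electronic energy in the gas phase, lowers the barrier, counted from the separated molecules, by 1.1 kcal/mol.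

The three remaining levels are taken one by one. To begin with, going from B3LYP-D3(BJ)/def2-SVP to PBE0-D3(BJ)/def2-TZVP//B3LYP-D3(BJ)/def2-SVP, in electronic energy in the gas phase, raises the barrier, counted from the separated molecules, by 1.8 kcal/mol. The next level in the series has a barrier in electronic energy above the separated molecules at M06-2X/def2-TZVP//B3LYP-D3(BJ)/def2-SVP in the gas phase that comes to 8.2 kcal/mol. Against the geometry's own level, going from B3LYP-D3(BJ)/def2-SVP to M06-2X/def2-TZVP//B3LYP-D3(BJ)/def2-SVP, in electronic energy in the gas phase, raises the barrier, counted from the separated molecules, by 4.5 kcal/mol. For the remaining level, going from B3LYP-D3(BJ)/def2-SVP to ωB97M-V/def2-TZVP//B3LYP-D3(BJ)/def2-SVP, in electronic energy in the gas phase, raises the barrier, counted from the separated molecules, by 3.1 kcal/mol. Its reaction energy is a -117.0 kcal/mol reaction energy in electronic energy between the separate, relaxed molecules of the two sides at ωB97M-V/def2-TZVP//B3LYP-D3(BJ)/def2-SVP in the gas phase.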